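What happens to this acyl shift when the isopropyl group on the nitrogen is swapped for a cyclopropyl group?

Let us start with what the drawings tell us. The cyclopropyl member is `C[C:6](=O)[O:5]/[CH:8]=[N:4]/C1CC1>>C[C:6](=O)[N:4](C1CC1)[CH:8]=[O:5]`, and the isopropyl member is `CC(C)/[N:4]=[CH:8]/[O:5][C:6](C)=O>>CC(C)[N:4]([C:6](C)=O)[CH:8]=[O:5]`. In both reactants an acetyl group sits on O5, O5 is joined to C8, and C8 carries a double bond to N4. The alkyl group stands on N4, and that is the one place where the two reactions differ. N4 is an atom that gains a bond in this step: N4-C6 forms and O5-C6 breaks, and the acetyl group moves from O5 to N4. C8-N4 drops to a single bond and C8-O5 rises to a double bond, leaving a formyl group on N4. The change therefore sits directly on a reacting atom. The cyclopropyl group ties two carbons back into a three-membered ring, and the isopropyl group carries two separate methyl groups.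

Before any numbers, consider what a forecaster made of this pair from the structures alone. The forecaster reasoned that N4 would take on partial positive character at the transition state. It argued that the tied-back ring would present a narrower cone to the incoming acetyl group than the splayed methyl groups of the isopropyl group. It also thought that the bent ring bonds would donate into such a nitrogen better than the isopropyl group could. The forecaster judged that the greater electronegativity of the ring carbon would count for less than these two effects. The forecaster expected the cyclopropyl member to have the lower barrier, and it guessed a figure for the gap.

Barriers are counted from the reactant at its lowest located minimum; unless something else is named they are given in electronic energy, in the gas phase, at ωB97M-V/def2-TZVP//B3LYP-D3(BJ)/def2-SVP. The blind forecast that the cyclopropyl member would have the lower barrier holds: the barrier in electronic energy above the reactant at its lowest located minimum at ωB97M-V/def2-TZVP//B3LYP-D3(BJ)/def2-SVP in the gas phase for the isopropyl member, 25.5 kcal/mol, is higher than that for the cyclopropyl member, 23.3 kcal/mol. On the size of the gap, the blind forecast of 1.5 kcal/mol for the gap by which the cyclopropyl member would lie below the other, both barriers taken in electronic energy above the reactant at its lowest located minimum at ωB97M-V/def2-TZVP//B3LYP-D3(BJ)/def2-SVP in the gas phase, came out 0.7 kcal/mol too small, which counts as a hit. For the swap on N4 itself, the barrier in electronic energy above the reactant at its lowest located minimum at ωB97M-V/def2-TZVP//B3LYP-D3(BJ)/def2-SVP in the gas phase of the cyclopropyl member lies 2.2 kcal/mol below that of the isopropyl member.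

Now let us look at each member's transition state. The swap sits on N4, and the bond to ask about next is N4-C6, then O5-C6. Charges are IAO charges and bond orders are Wiberg bond orders in the IAO basis, at B3LYP-D3(BJ)/def2-SVP. Setting the two saddle points side by side, the two members are about the same in the share of its change in bond order that N4-C6 has made, the share of its change in bond order that O5-C6 has made, the charge on N4, the charge on O5 and the charge on C6, all at the transition state. For the position on the path, the transition state is central in both members.

The step ends with the acetyl and formyl groups both on N4, and there the reaction energy in electronic energy between the separate, relaxed molecules of the two sides at ωB97M-V/def2-TZVP//B3LYP-D3(BJ)/def2-SVP in the gas phase for the isopropyl member, -13.5 kcal/mol, is higher than that for the cyclopropyl member, -15.9 kcal/mol. Finally, the two barriers once more: the barrier in electronic energy above the reactant at its lowest located minimum at B3LYP-D3(BJ)/def2-SVP in the gas phase for the isopropyl member, 23.5 kcal/mol, is higher than that for the cyclopropyl member, 21.6 kcal/mol.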